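In `Oc1c(c(COCc2ccccc2)cc(C(C)C)c1O)[CH:7]=[O:1].C1CC[N:10](/[CH:2]=[CH:11]\C)[C@@H]1[C:5]([OH:3])=O>>c1cc(ccc1)COCc1c(c(O)c(c(C(C)C)c1)O)[C@@H:7]([OH:1])[C@@H:11](/[CH:2]=[N+:10]1\[C@@H](CCC1)[C:5](=O)[O-:3])C`, three bonds are at stake: C7-C11 forms, O1-H3 forms and H3-O3 breaks. What else has to change? Look at the drawn structures. In the substrate, C7 is the aldehyde carbon, doubly bonded to O1, and C7-O1 turns into a single bond. The propanal proline enamine holds a five-membered ring. Its nitrogen, N10, is bonded to C2, and C2 is doubly bonded to C11. C2-C11 drops to a single bond, and N10-C2 becomes a double bond. In the reactant, H3 sits on O3 of the acid group. In the product, the former H3 sits on O1, N10 carries a positive formal charge and O3 a negative one. As drawn, the step is an addition of a proline enamine to an aldehyde.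

Three questions are open now. How high is the barrier of this step? Which kind of energy stands behind a quoted number? And where does the count begin?

OrbMol v2 (a neural network potential) provided both geometries and energies. Gas-phase electronic energy is meant, counted from the separate molecules, except where stated. Take the plain case first. The computation yields a barrier that comes to 2.4 kcal/mol above the separated molecules, in electronic energy. The path was followed from a single starting conformer.

Now leave the bare electronic energy behind. What does the change of kind do? The barrier measured from the separate molecules grows by 17.3 kcal/mol as free energy (Grimme's treatment of low modes, at 298 K and 1 atm) replaces electronic energy. The treatment of low modes after Grimme gives each vibration an entropy between that of a harmonic oscillator and that of a free rotor, closer to the rotor the softer the vibration, while zero-point energy and enthalpy stay harmonic. The saddle point then stands at a barrier that comes to 19.7 kcal/mol above the separate molecules, in free energy.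

And the count itself, where does it begin? You can begin with the two separated molecules, or with the two partners lying together in one minimum. The electronic barrier is 12.4 kcal/mol higher from the complex of the two partners than from the isolated molecules. Here the saddle point stands at a barrier that comes to 14.8 kcal/mol above the complex of both partners, in electronic energy. Beside it you can place a barrier that comes to 17.0 kcal/mol above the complex of the two partners, in free energy.

And where does the step lead? This step has a reaction energy of -0.8 kcal/mol from start to end of the path (from the complex, not from the isolated molecules), in electronic energy. The potential stands in for ωB97M-V with def2-TZVPD. To match DFT on steps of this kind, the energy of the saddle point was lowered by three tenths of a kcal/mol.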